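Where between reactant and product does the transition state of this step lie? I start from the drawing: `COC(=O)C1CC[C:6](=[O+:1][O-:7])[CH2:3]C1>>COC(=O)[C@H]1CC[C:6]([O:1][OH:7])=[CH:3]C1`.

As drawn, from left to right, this step is a 1,4-shift of a hydrogen from the syn alkyl group of a carbonyl oxide to its end oxygen.

I read the atoms. The ring has six atoms, and an ester group stands on one of them. That carbon plays no part in the drawn bond changes, so I set it aside. C6 is a ring carbon with a double bond to O1. O1 is bound to O7. O1 bears the formal plus charge and O7 the formal minus charge. C3 is the ring neighbour of C6, and it carries H3.

Now I list the changes. H3-C3 breaks. H3-O7 forms. C3-C6 rises to a double bond. C6-O1 drops to a single bond. The charges vanish from the drawing, and the product has a neutral chain on C6.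

So the hydrogen must cross from C3 to O7. How long are its two bonds at the saddle point? The optimised structure has lengths of 1.40 Å for H3-O7 and 1.33 Å for H3-C3 at the transition state. For scale, I set beside them H3-C3 at 1.11 Å at the reactant end of the path and H3-O7 at 0.97 Å at the product end of the path.

I need bond orders next. The charges are IAO charges and the bond orders are of Wiberg's kind, in the IAO basis, at B3LYP-D3(BJ)/def2-SVP. Which of the two bonds to H3 has come further? The saddle point carries a bond order of 0.35 for H3-O7 at the transition state and a bond order of 0.52 for H3-C3. At the transition state, H3-C3 and H3-O7 are about equally far along.

What about the two heavy-atom bonds? Here I find a bond order of 1.31 for C3-C6 at the transition state and a bond order of 1.32 for C6-O1.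

Where does the charge go as the hydrogen crosses? On H3 I count 0.15 e on H3 at the reactant end of the path, and then 0.24 e on H3 at the transition state. On O7 the pair is -0.46 e on O7 at the reactant end of the path and -0.41 e on O7 at the transition state. On C3 it is -0.28 e on C3 at the reactant end of the path and -0.34 e on C3 at the transition state.

Back to my opening question. The two forming and breaking bonds have made 42% of their change in bond order on average. This is a central transition state. The path runs in one stage.

Now the cost. How high is the climb? Energies are given in electronic energy at ωB97M-V/def2-TZVP//B3LYP-D3(BJ)/def2-SVP in the gas phase and a barrier is counted from the reactant at its lowest located minimum, unless something else is named. The calculation gives a 14.5 kcal/mol barrier in electronic energy above the reactant at its lowest located minimum at ωB97M-V/def2-TZVP//B3LYP-D3(BJ)/def2-SVP in the gas phase.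

Where does the step end? It closes with a reaction energy of -21.2 kcal/mol in electronic energy between the reactant and the product, each at its lowest located minimum at ωB97M-V/def2-TZVP//B3LYP-D3(BJ)/def2-SVP in the gas phase.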